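The bonds to be broken and made in `O=[C:1]1[CH2:2][C@@H:7](Cl)[CH2:8]1>>O=[C:1]=[CH2:2].Cl[CH:7]=[CH2:8]` are read from the labels: C2-C7 and C8-C1 break, C2-C1 rises to a double bond, and C7-C8 rises to a double bond. The step drawn here, read from left to right, is a [2+2] cycloreversion of a cyclobutanone to a ketene and an alkene. The reactant, `O=[C:1]1[CH2:2][CH:7](Cl)[CH2:8]1`, is a cyclobutanone with one chlorine substituent, and its four-membered ring consists of carbon atoms alone. In it, C1 is the carbonyl carbon, C2 and C8 are methylene carbons, and C7 carries the chlorine and one hydrogen and is no stereocentre, since only the labels tell its two ring arms apart. Each broken bond has a methylene carbon at one end: C2 in C2-C7 and C8 in C8-C1. The product side holds two separate molecules. One is the ketene `[CH2:2]=[C:1]=O`, in which C1 is the central carbon of the cumulated chain and C2 is the methylene end. The other is chloroethene, `[CH2:8]=[CH:7]Cl`, in which C7 is the chlorine-bearing carbon and C8 is the methylene end. C7 is no stereocentre in this alkene either. Every bond on the product side joins atoms already bonded in the reactant.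

Everything here is at B3LYP-D3(BJ)/def2-SVP in the gas phase, the geometries and harmonic frequencies too; for both reaction energies the reactant side's energy is taken off the product side's: a difference between the separate, relaxed molecules of the two sides; in this class one molecule becomes two. A correction of -4.8 kcal/mol leads from this step's reaction energy of 27.1 kcal/mol in electronic energy to 22.3 kcal/mol with zero-point energy. Every vibration keeps some energy even at absolute zero, its zero-point energy; one molecule ends as two, so some vibrations have turned into free motion, and the product side holds less zero-point energy. Over 8,144 computed steps of every class in which one molecule becomes two (up to 24 non-hydrogen atoms), the corrections have their median at -3.8 kcal/mol; -5.0 kcal/mol to -2.4 kcal/mol holds four in five; a step of an unknown class can go by this: take 3.8 kcal/mol off its electronic reaction energy, give or take 1.4 kcal/mol. Within the class, over 53 counted steps, the correction has its median at -4.6 kcal/mol; -5.0 kcal/mol to -4.4 kcal/mol holds four of five; the step told here stands inside that range. With the class known, take 4.6 kcal/mol off a further step's electronic reaction energy to get the one with zero-point energy, with a margin of 0.4 kcal/mol (how far that range reaches from its median); a margin here is on the correction alone, not on the reaction energy's own accuracy. This step by the coarser rule: 23.3 kcal/mol, against 22.3 kcal/mol from the calculation, a gap of 1.0 kcal/mol, inside that rule's margin of 1.4 kcal/mol. Worked with the class's median, 27.1 kcal/mol less 4.6 kcal/mol comes to 22.5 kcal/mol, 0.2 kcal/mol from the computed 22.3 kcal/mol, inside the class's margin of 0.4 kcal/mol; the nearer estimate is the class's.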